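I start from the drawn structures. `c1c2cc(/[CH:5]=[CH:4]/C(/C=C/c3c([nH]c4ccccc4c3)=O)=O)c(=O)[nH]c2ccc1.[CH:9]1C[CH:6]=[CH:1][CH:8]=1>>O=c1[nH]c2c(cccc2)cc1[C@H:5]1[C@@H:6]2[CH:1]=[CH:8][C@@H:9](C2)[C@@H:4]1C(/C=C/c1cc2c(cccc2)[nH]c1=O)=O`. The substrate is a ketone with an alkene on each side of its carbonyl carbon. Each alkene ends in the same fused ring system, which has a ring carbonyl next to the ring nitrogen. C4 sits on the ketone carbon and C5 bears a fused ring. That makes C4-C5 the reacting alkene. The cyclopentadiene has its double bonds at C6-C1 and C8-C9, joined through C1-C8. New bonds form at C5-C6 and C4-C9. C4-C5, C6-C1 and C8-C9 drop to single bonds, and C1-C8 rises to a double bond. The other alkene arm stands unchanged in the product.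

The drawing shows a Diels-Alder reaction.

What would someone reason from the drawing? The forecaster was given the drawings, the changing bonds, the method and the questions, and no number. The forecaster reasoned that the ketone carbonyl would polarize the alkene and put the largest acceptor coefficient on C5. The forecaster expected C5-C6 to be the shorter forming bond at the saddle point. It thought the ring on C5 would temper that gap, since its conjugation with the alkene should be partly given up as C5 pyramidalizes. The forecaster concluded that the gap should be clear but not extreme, and it guessed a length for each bond.

The barrier came next in that reasoning. The forecaster argued that the cyclopentadiene should be locked in the reactive shape. It expected the ring on C5 to raise the barrier through conjugation with the starting alkene. It reasoned that the electron-poor ring and the second arm should lower the acceptor orbital. The forecaster judged that dispersion contacts between the diene and the ring system should help as well. The forecaster weighed these effects and guessed one value for the barrier.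

Now I turn to the numbers. Both geometries and energies were taken from OrbMol v2 (a neural network potential). The potential stands in for ωB97M-V with def2-TZVPD. A small network taught on like steps at the potential's target DFT level corrected geometries and energies alike. Here, energies are gas-phase electronic energy, counted from the separate molecules.

I take the height first. In the calculation the step has a 10.6 kcal/mol barrier. The blind forecast of 13.0 kcal/mol for the barrier lay 2.4 kcal/mol too high. The computed step also carries a -27.3 kcal/mol reaction energy, between the separated, relaxed molecules of the two sides. The barrier belongs to one initial conformer.

Now I look at the saddle point itself. GFN2-xTB supplied both the charges and the Wiberg bond orders. The new bonds show a C5-C6 bond order of 0.36 at the saddle and a C4-C9 bond order of 0.26. The reacting alkene has a C4-C5 bond order of 1.40. The cyclopentadiene part has a C6-C1 bond order of 1.43, a C1-C8 bond order of 1.40 and a C8-C9 bond order of 1.49. On the two molecules, the substrate has taken up electron density at the saddle point, and the cyclopentadiene has given up electron density at the transition state.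

Lengths are my last question. My yardstick is C5-C6 at 1.57 Å in the path's last minimum and C4-C9 at 1.57 Å in the path's last minimum. Next comes C5-C6 at 2.10 Å at the saddle point. The forecast of 2.12 Å for C5-C6 proved 0.02 Å too long. The other new bond shows C4-C9 measuring 2.32 Å at the saddle point. The forecast of 2.40 Å for C4-C9 proved 0.08 Å too long. The carbonyl group on the alkene lies under the diene (endo), and the other approach is not told here.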